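Start at the reactant, `CO[C:9](=O)[CH:8]=[O:5]`, with every bond still as drawn. C9 is the ester carbon: it carries the methoxy group and its own carbonyl oxygen, and it is joined to the aldehyde carbon C8. C8 holds one hydrogen and a double bond to O5. The product is `CO[C:9](=O)[O+:5]=[CH-:8]`. There the ester carbon is attached to O5, and C8 stands at the end of the chain, bonded only to O5 and its hydrogen. As drawn, O5 bears a positive formal charge and C8 a negative one.

Reading the two drawings side by side gives the bookkeeping. C9-O5 forms. C9-C8 breaks. The ester group therefore moves from the carbon of the aldehyde to its oxygen, and the methoxy group and the ester carbonyl are carried along untouched. The three reacting atoms C9, C8 and O5 make up a ring of three atoms at the transition state.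

Three questions are open. How do the two bonds share the work along the way? Where on the path does the top of the hill lie? And how high is that hill?

Two conventions are needed to follow the path. For bonding, the charges are IAO charges and the bond orders are of Wiberg's kind, in the IAO basis. For energies, the level is B3LYP-D3(BJ)/def2-SVP in the gas phase and the energies are given in electronic energy, unless something else is named; a barrier is counted from the minimum at the reactant end of the path.

The place to look near the start of the bond-changing stretch is the gap between C9 and O5, next to the carbon-carbon link that still holds the ester group. In the calculation, 4% into the stretch of the path in which the bonds change, the electronic energy at B3LYP-D3(BJ)/def2-SVP in the gas phase stands at 43.5 kcal/mol above the minimum at the reactant end of the path; C9-O5 is 1.87 Å long (bond order 0.17), C9-C8 is 1.51 Å long (0.92).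

What to watch from here on is the same pair of distances, one from C9 to the oxygen and one from C9 to the aldehyde carbon, as the ester carbon travels across the aldehyde group. The next stop is the top of the energy profile. At that place, 55% into that stretch the energy stands at 78.3 kcal/mol; C9-O5 is 1.54 Å long (bond order 0.60), C9-C8 is 1.76 Å long (0.49).

That stop is the saddle point itself: the transition state comes at 55% of the stretch of the path in which the bonds change.

How high is the hill, then? The path's own top amounts to a 78.3 kcal/mol barrier in electronic energy above the minimum at the reactant end of the path at B3LYP-D3(BJ)/def2-SVP in the gas phase. A single-point energy on the same geometries comes out as a 76.0 kcal/mol barrier in electronic energy above the minimum at the reactant end of the path at ωB97M-V/def2-TZVP//B3LYP-D3(BJ)/def2-SVP in the gas phase.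

One question remains, the one a chemist drawing arrows for this shift asks straight away: does the ester carbon take hold of the oxygen and let go of the carbon in one motion, or is there a sequence? Followed over the whole stretch, along the path C9-O5 changes before C9-C8.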